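Start with the groups on the reacting atoms, as you can read them off this drawing: `[BH3-:7][NH3+:6].CN(C)c1ccc([CH:1]=[O:8])cc1>>[BH2:7][NH2:6].CN(C)c1ccc([CH2:1][OH:8])cc1`. The step drawn here, read from left to right, is a transfer of two hydrogens from an amine borane to a carbonyl group. What sits at those atoms? Boron B7 carries three hydrogens, among them H7, and a formal negative charge. Nitrogen N6, bonded to B7, carries three hydrogens, among them H6, and a formal positive charge. In the other molecule, carbon C1 carries one hydrogen, is double-bonded to oxygen O8 and is attached to a benzene ring, which has a dimethylamino group in the para position. Which bonds must change? The B7-H7 bond breaks and the H7-C1 bond forms. The H6-N6 bond breaks and the H6-O8 bond forms. C1-O8 drops to a single bond. And what is new in the products? You now have a hydroxyl group at O8, and C1 bears two hydrogens. In the other product, B7 and N6 each bear two hydrogens, and both atoms are neutral as drawn. Electronic energies in the gas phase, barriers from the separated molecules; both levels on geometries from B3LYP-D3(BJ)/def2-SVP. The barrier of this step: 4.0 kcal/mol at B3LYP-D3(BJ)/def2-SVP; 9.3 kcal/mol at ωB97M-V/def2-TZVP; the move, +5.3 kcal/mol. Among the 53 steps of its class computed alike the median move is +5.4 kcal/mol; between +5.1 kcal/mol and +6.2 kcal/mol lie eight of ten: this step lies inside that span. For a next step computed alike expect the barrier at ωB97M-V/def2-TZVP within 0.8 kcal/mol of its barrier at B3LYP-D3(BJ)/def2-SVP plus the class's median: eight of ten or more of the counted steps lay inside. Taken as it is, this step's barrier at B3LYP-D3(BJ)/def2-SVP misses the one at ωB97M-V/def2-TZVP by 5.3 kcal/mol; adding the median gives 9.4 kcal/mol and leaves 0.1 kcal/mol: within the allowance. The 53 steps counted include this step.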